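`CO[c:7]1[n:8][nH:3]c[cH:6]1`

The ring of atoms in which the bonds change at the saddle point has three members: H6, C6 and C7. In the reactant `CO[c:7]1[n:8][nH:3]c[cH:6]1`, H6 is bonded to C6, a ring carbon that stands next to C7, the carbon that bears the methoxy group. In the product `CO[C@H:7]1[N-:8][NH:3]C=[C+:6]1`, the same hydrogen is bonded to C7. The hydrogen thus moves from one carbon to its neighbour: C6-H6 breaks and C7-H6 forms. As drawn, the product carries a formal positive charge on C6 and a formal negative charge on N8, while C7 has become a carbon with four single bonds and a stereocentre. N3 keeps its own hydrogen on both sides of the arrow. The whole step reads `CO[c:7]1[n:8][nH:3]c[cH:6]1>>CO[C@H:7]1[N-:8][NH:3]C=[C+:6]1`.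

The saddle point and the minima on both sides were optimised at B3LYP-D3(BJ)/def2-SVP, and every other level enters as a single point on those geometries. Two questions are open. How high is the barrier of this hydrogen shift? By how much does the number move when the level is changed? For the energies one convention applies: unless something else is named, an energy here is an electronic energy at B3LYP-D3(BJ)/def2-SVP in the gas phase, and a barrier is counted from the minimum at the reactant end of the path.

For the height of the climb, the calculation finds that with the saddle point and the minima on both sides kept as optimised at B3LYP-D3(BJ)/def2-SVP, the barrier in electronic energy above the minimum at the reactant end of the path in the gas phase comes to 95.0 kcal/mol at B3LYP/def2-SVP, 92.5 kcal/mol at ωB97M-V/def2-TZVP and 94.7 kcal/mol at B3LYP-D3(BJ)/def2-SVP.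

The energy of the product end is a separate matter. With the functional alone, the calculation gives a reaction energy of 94.5 kcal/mol in electronic energy between the minima at the two ends of the path at B3LYP/def2-SVP//B3LYP-D3(BJ)/def2-SVP in the gas phase. At the geometry's own level it gives a reaction energy of 94.2 kcal/mol in electronic energy between the minima at the two ends of the path at B3LYP-D3(BJ)/def2-SVP in the gas phase. The third level gives a reaction energy of 92.1 kcal/mol in electronic energy between the minima at the two ends of the path at ωB97M-V/def2-TZVP//B3LYP-D3(BJ)/def2-SVP in the gas phase.

Now the shifts of the barrier against the geometry's own level. For the dispersion term the calculation finds that at B3LYP-D3(BJ)/def2-SVP, in electronic energy, the D3(BJ) dispersion term moves the barrier, counted from the minimum at the reactant end of the path, by 0.3 kcal/mol, which counts as about the same. For the change of functional and basis set it finds that going from B3LYP-D3(BJ)/def2-SVP to ωB97M-V/def2-TZVP//B3LYP-D3(BJ)/def2-SVP, in electronic energy in the gas phase, lowers the barrier, counted from the minimum at the reactant end of the path, by 2.2 kcal/mol.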